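`C/[N+:2]([CH2-:6])=[CH:7]/[C:1](C)=O.FC(F)(F)[CH:3]=[CH2:8]`

On the board we have an acetyl group on C7 in this reaction: `C/[N+:2]([CH2-:6])=[CH:7]/[C:1](C)=O.FC(F)(F)[CH:3]=[CH2:8]>>C[N:2]1[CH2:6][C@H:3](C(F)(F)F)[CH2:8][C@H:7]1[C:1](C)=O`. C7 is bonded to N2 and to C1, the carbonyl carbon of the acetyl group. A methyl group sits on N2, the middle atom of the dipole, and C6 at the other end is a bare methylene end. On the alkene the trifluoromethyl group stands on C3, and C8 is a bare methylene end. C7-C8 forms, C6-C3 forms, and a ring of five atoms closes.

Now we swap one group. The second member brings this partner: `C=C/[CH:7]=[N+:2](/C)[CH2-:6]`. A vinyl group stands on C7 where the acetyl group stood, and the alkene stays as it was. The change therefore sits directly on an atom that gains a bond.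

What should that do? The forecaster assumed that the barrier would hang on the height of the filled frontier orbital of the dipole. The forecaster reasoned that the acetyl group would draw electron density out of the dipole and lower that orbital. The forecaster thought that the vinyl group would leave the orbital higher and give up less stabilization at C7. The forecaster concluded that the vinyl member would have the lower barrier, and it guessed a size for the gap.

Here the level is ωB97M-V/def2-TZVP//B3LYP-D3(BJ)/def2-SVP in the gas phase, energies are told in electronic energy and a barrier is measured from the separated molecules, save where something else is named. The blind forecast that the vinyl member would have the lower barrier holds: the barrier in electronic energy above the separated molecules at ωB97M-V/def2-TZVP//B3LYP-D3(BJ)/def2-SVP in the gas phase for the acetyl member, 0.1 kcal/mol, is higher than that for the vinyl member, -4.3 kcal/mol. As for the size of the gap, the blind forecast of 2.5 kcal/mol for the gap by which the vinyl member would lie below the other, both barriers taken in electronic energy above the separated molecules at ωB97M-V/def2-TZVP//B3LYP-D3(BJ)/def2-SVP in the gas phase, came out 1.9 kcal/mol too small, which counts as a hit. Computed across the pair, the barrier in electronic energy above the separated molecules at ωB97M-V/def2-TZVP//B3LYP-D3(BJ)/def2-SVP in the gas phase of the vinyl member lies 4.4 kcal/mol below that of the acetyl member.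

Now we look inside each transition state. The bond orders are of Wiberg's kind, in the IAO basis, at B3LYP-D3(BJ)/def2-SVP. The group we changed stands on C7. The next bond to ask about is C7-C8. In the calculation, C7-C8 stands at 26% of its change in bond order at the transition state of the acetyl member, while C7-C8 stands at 21% of its change in bond order at the transition state of the vinyl member.

Then we turn to the other end of the dipole, where C6 closes onto C3. The share of its change in bond order that C6-C3 has made at the transition state of the vinyl member, 22%, is smaller than that at the transition state of the acetyl member, 30%. Taking the two forming bonds as a pair, the mean share of their change in bond order that the two forming bonds have made at the transition state of the acetyl member, 28%, is larger than that at the transition state of the vinyl member, 21%.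

How evenly do the two bonds change within each member? At the transition state of the acetyl member, C6-C3 and C7-C8 are about equally far along, and at the transition state of the vinyl member, C6-C3 and C7-C8 are about equally far along. On the same question, the synchronicity at the transition state of the acetyl member, 0.94, and that at the transition state of the vinyl member, 0.98, are about the same. As for the place of the saddle point on the path, the transition state is early in both members.

Where does the step end? The reaction energy in electronic energy between the separate, relaxed molecules of the two sides at ωB97M-V/def2-TZVP//B3LYP-D3(BJ)/def2-SVP in the gas phase for the vinyl member, -73.3 kcal/mol, is lower than that for the acetyl member, -59.1 kcal/mol.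

We finish with the two barriers on a second footing: the barrier in electronic energy above the separated molecules at B3LYP-D3(BJ)/def2-SVP in the gas phase for the vinyl member, -7.5 kcal/mol, is lower than that for the acetyl member, -4.4 kcal/mol.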